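Two partners stand on the left of `[CH:8]#[N+:6][S-:3].C/[CH:7]=[N:1]/c1ccc([N+](=O)[O-])cc1>>C[C@H:7]1[CH:8]=[N:6][S:3][N:1]1c1ccc([N+](=O)[O-])cc1`, and the groups around their reacting atoms can be read directly from the drawing. In the smaller partner, C8 carries one hydrogen and a triple bond to N6. N6 has a formal positive charge, and S3, the end atom, has a formal negative charge. In the other partner, C7 carries a methyl group and one hydrogen, and it is double-bonded to N1. N1 bears a benzene ring with a nitro group at the position opposite.

Which bonds must change? C8-C7 forms and S3-N1 forms. The ring drawn on the right has five members: C7, C8, N6, S3 and N1. C7-N1 drops to a single bond, and C8-N6 is drawn triple on the left and double on the right. The methyl group remains on C7, and the nitro-bearing ring remains on N1.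

The step drawn here, read from left to right, is a 1,3-dipolar cycloaddition of a nitrile sulfide to an imine. This way round is one of two ways in which these two partners could add; calculation alone does not settle which way such partners take in an experiment.

Where was the saddle point found? It and the minima on both sides were optimised at B3LYP-D3(BJ)/def2-SVP in gas phase, and each other level here is a single point on those structures. How far does the barrier differ from one level to another, and how high is it at each? For the energies that come next, energies are given in electronic energy at B3LYP-D3(BJ)/def2-SVP in the gas phase and a barrier is counted from the separated molecules, unless something else is named.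

Hold the basis set and take the structures to B3LYP/def2-SVP: which way does the number go? In electronic energy in the gas phase, the change from B3LYP-D3(BJ)/def2-SVP to B3LYP/def2-SVP//B3LYP-D3(BJ)/def2-SVP raises the barrier, counted from the separated molecules, by 8.2 kcal/mol.

Now keep the functional of the geometry and change the basis set: what does B3LYP-D3(BJ)/def2-TZVP do? In electronic energy in the gas phase, the change from B3LYP-D3(BJ)/def2-SVP to B3LYP-D3(BJ)/def2-TZVP//B3LYP-D3(BJ)/def2-SVP raises the barrier, counted from the separated molecules, by 2.7 kcal/mol.

The third level changes both parts of the name: what does M06-2X/6-31G(d) do? In electronic energy in the gas phase, the change from B3LYP-D3(BJ)/def2-SVP to M06-2X/6-31G(d)//B3LYP-D3(BJ)/def2-SVP raises the barrier, counted from the separated molecules, by 5.5 kcal/mol.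

How high, then, is the barrier itself? The geometry's own level gives a 9.4 kcal/mol barrier above the separated molecules, in electronic energy at B3LYP-D3(BJ)/def2-SVP in the gas phase. The list continues with a 17.6 kcal/mol barrier above the separated molecules, in electronic energy at B3LYP/def2-SVP//B3LYP-D3(BJ)/def2-SVP in the gas phase. Next stands a 12.1 kcal/mol barrier above the separated molecules, in electronic energy at B3LYP-D3(BJ)/def2-TZVP//B3LYP-D3(BJ)/def2-SVP in the gas phase. The last entry is a 14.9 kcal/mol barrier above the separated molecules, in electronic energy at M06-2X/6-31G(d)//B3LYP-D3(BJ)/def2-SVP in the gas phase.

And what separates the two ends of the path? The calculation places there a -29.9 kcal/mol reaction energy between the separate, relaxed molecules of the two sides, in electronic energy at B3LYP-D3(BJ)/def2-SVP in the gas phase. In the same order of levels, next stands a -21.7 kcal/mol reaction energy between the separate, relaxed molecules of the two sides, in electronic energy at B3LYP/def2-SVP//B3LYP-D3(BJ)/def2-SVP in the gas phase. Then comes a -28.0 kcal/mol reaction energy between the separate, relaxed molecules of the two sides, in electronic energy at B3LYP-D3(BJ)/def2-TZVP//B3LYP-D3(BJ)/def2-SVP in the gas phase. The set closes with a -32.2 kcal/mol reaction energy between the separate, relaxed molecules of the two sides, in electronic energy at M06-2X/6-31G(d)//B3LYP-D3(BJ)/def2-SVP in the gas phase.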